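Look at the reaction on the board: `c1c(ccc(c1)-[c:9]1[n:6][n:5][c:1]([n:3][n:8]1)C)C(Nc1cccc(F)c1-c1nnn[nH]1)=O.[CH:2]1[C@H]2CC[C@@H]([CH:11]=1)C2>>c1(nnn[nH]1)-c1c(cccc1F)NC(c1ccc(cc1)[C@:9]12[N:8]=[N:3][C@:1]([N:5]=[N:6]2)(C)[C@H:11]2[C@@H]3CC[C@H]([C@H:2]21)C3)=O`. Read left to right, the step is a cycloaddition of an alkene to a tetrazine, as far as the bicycle that still holds nitrogen. What can you read off the drawing? In the substrate, C1, N3, N8, C9, N6 and N5 make up a six-membered ring. C1 bears a methyl group, and C9 bears an aryl ring. The norbornene brings the double bond C2-C11. In the product, C9-C2 and C1-C11 are new bonds, and C2-C11 becomes a single bond. N8-C9, C9-N6, C1-N3 and C1-N5 drop to single bonds as well, while N3-N8 and N6-N5 rise to double bonds. All four nitrogens remain in the bicycle.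

What would you say about this step from the drawing? The forecaster was shown the structures, the bonds that change, the method and the questions, and no number. The forecaster reasoned that the four ring nitrogens give the tetrazine a low-lying acceptor orbital. The forecaster pictured the norbornene alkene as pyramidalized. The forecaster concluded that these features should give an early transition state with long forming bonds. The forecaster argued that attraction between the partners should offset much of the cost of puckering the ring. The forecaster thought the methyl group should raise the barrier slightly and the aryl ring should lower it slightly.

And the two forming bonds? The forecaster expected a mildly asynchronous step. The forecaster reasoned that the compact methyl group on C1 should let C11 approach with little resistance. The forecaster reasoned that pyramidalizing C9 should sacrifice its conjugation with the aryl ring. The forecaster concluded that C1-C11 should be the more advanced bond and that C9-C2 should be a little longer.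

Now to the calculation. Both geometries and energies come from a neural network potential, OrbMol v2. The potential aims to copy ωB97M-V with def2-TZVPD. A small network taught on related steps at the potential's target DFT level corrected geometries and energies alike. The zero is the separate molecules, with gas-phase electronic energy.

How high is the barrier, then? You get a barrier of 8.5 kcal/mol. The blind forecast of 7.0 kcal/mol for the barrier turned out 1.5 kcal/mol too low. And what separates the two sides of the step? Here you have a reaction energy of -29.0 kcal/mol between the separate, relaxed molecules of the two sides. The barrier comes from one starting conformer.

Now look inside the saddle point. Bond orders (Wiberg) and charges were taken from GFN2-xTB. The two new bonds show a bond order of 0.27 for C9-C2 at the transition state and a bond order of 0.30 for C1-C11. The alkene bond of the norbornene shows a bond order of 1.51 for C2-C11. What about the ring of the substrate? At C9 you read a bond order of 1.21 for N8-C9 and a bond order of 1.25 for C9-N6. At C1 you read a bond order of 1.22 for C1-N3 and a bond order of 1.25 for C1-N5. The two nitrogen pairs show a bond order of 1.56 for N3-N8 and a bond order of 1.51 for N6-N5.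

Finally, the distances. For reference, the product has C9-C2 measuring 1.56 Å at the path's end and a C1-C11 distance of 1.55 Å at the end of the path. How far apart are these atoms at the saddle point? The computed structure has C9-C2 of length 2.19 Å in the transition structure. The forecast of 2.29 Å for C9-C2 turned out 0.10 Å too long. The other new bond comes in with C1-C11 of length 2.14 Å at the saddle point. The guess of 2.20 Å for C1-C11 came out 0.06 Å too long.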